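`C[C:9](=[O:3])[O:4][CH2:5][CH2:7]c1cccc(Cl)c1`

Study notes on one step and on what "the barrier" means for it. C9 carries a methyl group, a double bond to O3 and a single bond to O4. O4 is bonded to the methylene carbon C5. C5 is bonded to C7, which carries H7 and an aryl ring with a chlorine meta to the chain. The step as drawn: `C[C:9](=[O:3])[O:4][CH2:5][CH2:7]c1cccc(Cl)c1>>C[C:9]([OH:3])=[O:4].Clc1cccc([CH:7]=[CH2:5])c1`. As drawn, from left to right, this step is an ester pyrolysis (syn elimination of an acid from a carboxylic or carbonic ester).

Reading the two sides against each other: H7-O3 forms. H7-C7 and C5-O4 break. C7-C5 rises to a double bond, O4-C9 rises to a double bond, and C9-O3 drops to a single bond. At the transition state the reacting atoms form a ring of six atoms.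

Before any number, what would one expect from the structures? The forecaster expected the aryl group on C7 to lower the barrier through conjugation with the developing double bond. It reasoned that the meta chlorine would give back a little. It expected a barrier somewhat below that of a plain primary alkyl acetate. The forecaster reasoned that the bond trade would be mildly uphill, with a carbon-hydrogen bond and a carbon-oxygen single bond lost against an oxygen-hydrogen bond and a carbon-carbon pi bond gained. It expected conjugation of the new double bond with the ring to recover some of this.

Convention first: the level is ωB97M-V/def2-TZVP//B3LYP-D3(BJ)/def2-SVP in the gas phase and the energies are given in electronic energy, unless something else is named; a barrier is counted from the reactant at its lowest located minimum. How high is the saddle point? The calculation gives a 49.3 kcal/mol barrier in electronic energy above the reactant at its lowest located minimum at ωB97M-V/def2-TZVP//B3LYP-D3(BJ)/def2-SVP in the gas phase. The blind forecast of 45.0 kcal/mol for the barrier in electronic energy above the reactant at its lowest located minimum at ωB97M-V/def2-TZVP//B3LYP-D3(BJ)/def2-SVP in the gas phase was 4.3 kcal/mol too low.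

The same saddle point also comes with a 47.7 kcal/mol barrier in electronic energy above the minimum at the reactant end of the path at ωB97M-V/def2-TZVP//B3LYP-D3(BJ)/def2-SVP in the gas phase.

Now hold the geometries fixed and change the level. With the saddle point and the minima on both sides kept as optimised at B3LYP-D3(BJ)/def2-SVP, the barrier in electronic energy above the reactant at its lowest located minimum in the gas phase comes to 45.8 kcal/mol at B3LYP-D3(BJ)/def2-SVP, 46.6 kcal/mol at B3LYP/6-31G(d), 53.9 kcal/mol at M06-2X/6-31G(d) and 49.3 kcal/mol at ωB97M-V/def2-TZVP. Two shifts to note down from there. Going from B3LYP-D3(BJ)/def2-SVP to B3LYP/6-31G(d)//B3LYP-D3(BJ)/def2-SVP, in electronic energy in the gas phase, moves the barrier, counted from the reactant at its lowest located minimum, by 0.8 kcal/mol, which counts as about the same. Then going from B3LYP-D3(BJ)/def2-SVP to M06-2X/6-31G(d)//B3LYP-D3(BJ)/def2-SVP, in electronic energy in the gas phase, raises the barrier, counted from the reactant at its lowest located minimum, by 8.1 kcal/mol.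

Solvent comes last. One solvent, two models: going from the gas phase to a conductor-like polarizable continuum model of acetonitrile at B3LYP-D3(BJ)/def2-SVP, in electronic energy, moves the barrier, counted from the reactant at its lowest located minimum, by 0.5 kcal/mol, which counts as about the same, and going from the gas phase to the SMD (solvation model based on density) continuum model of acetonitrile at B3LYP-D3(BJ)/def2-SVP, in electronic energy, moves the barrier, counted from the reactant at its lowest located minimum, by 0.0 kcal/mol, which counts as about the same. The other solvent, two models again: going from the gas phase to a conductor-like polarizable continuum model of toluene at B3LYP-D3(BJ)/def2-SVP, in electronic energy, moves the barrier, counted from the reactant at its lowest located minimum, by 0.2 kcal/mol, which counts as about the same, and going from the gas phase to the SMD (solvation model based on density) continuum model of toluene at B3LYP-D3(BJ)/def2-SVP, in electronic energy, moves the barrier, counted from the reactant at its lowest located minimum, by 0.2 kcal/mol, which counts as about the same.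

Where does the step lead? The path closes with an 8.9 kcal/mol reaction energy in electronic energy between the minima at the two ends of the path at ωB97M-V/def2-TZVP//B3LYP-D3(BJ)/def2-SVP in the gas phase. The same path shows a 7.4 kcal/mol reaction energy in electronic energy between the minima at the two ends of the path at B3LYP-D3(BJ)/def2-SVP in the gas phase. The step comes with a 16.7 kcal/mol reaction energy in electronic energy between the separate, relaxed molecules of the two sides at ωB97M-V/def2-TZVP//B3LYP-D3(BJ)/def2-SVP in the gas phase. The blind forecast of 12.0 kcal/mol for the reaction energy in electronic energy between the separate, relaxed molecules of the two sides at ωB97M-V/def2-TZVP//B3LYP-D3(BJ)/def2-SVP in the gas phase was 4.7 kcal/mol too low.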